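`C=[C:2](C)[CH:4](ON)[OH:8]`

Ring of four atoms at the saddle point, made up of the reacting atoms C2, C4, O8 and H8, in this step: `C=[C:2](C)[CH:4](ON)[OH:8]>>C=[CH:2]C.NO[CH:4]=[O:8]`. The steps of one class all share one pattern of changing bonds between the same elements; in this step a carbon-hydrogen bond forms, a carbon-carbon bond breaks, a hydrogen-oxygen bond breaks and a carbon-oxygen single bond becomes a double bond; the members are steps that start from one molecule, taken from two public data sets and computed anew. In the steps of one class the same bonds change and the same ones share an atom; the members have at most 10 non-hydrogen atoms. The reactant is one open-chain molecule. C4 bears its own hydrogen, the hydroxyl oxygen O8 with H8 on it, and a second oxygen whose other neighbour is the nitrogen of an amino group. That makes C4 a carbon with two oxygens on it. C2, joined to C4, is an alkene carbon: it carries a methyl group and is double-bonded to a methylene end. C2 has no hydrogen as drawn. In this step C2-H8 forms, H8-O8 breaks, C2-C4 breaks, and C4-O8 rises to a double bond. Two molecules result. One is propene, in which C2 now bears the former H8 where C4 stood. The other is the formate ester of hydroxylamine: C4 is now a carbonyl carbon, with O8 as its carbonyl oxygen, next to its own hydrogen and the oxygen that carries the amino group. In this class one molecule passes through the saddle point; level, geometries and harmonic frequencies: B3LYP-D3(BJ)/def2-SVP, gas phase; both barriers count from the minimum at the reactant end of the path. Vibrations keep half a quantum each even at absolute zero: the zero-point energy; its change on the way to the saddle point goes into the barrier. For this step the calculation gives 72.4 kcal/mol in electronic energy and 67.5 kcal/mol with zero-point energy: its correction is -4.9 kcal/mol. Four in five of 191 counted steps of the class show a correction from -5.7 kcal/mol to -3.9 kcal/mol, median -4.9 kcal/mol; this step's correction lies inside that range. Taking 4.9 kcal/mol off the electronic barrier of each of these steps gave the one with zero-point energy to within 1.0 kcal/mol in at least four cases in five: the margin to keep. On this step the rule predicts 67.5 kcal/mol, the calculation finds 67.5 kcal/mol, 0.0 kcal/mol away, inside the margin.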